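Look at the groups: in each partner of `CC(=O)[C:6]#[N+:7][O-:3].CC(=O)[C:2]#[CH:9]>>CC(=O)[c:6]1[n:7][o:3][c:2](C(C)=O)[cH:9]1` an acetyl group sits directly on a reacting carbon. As drawn, from left to right, this step is a 1,3-dipolar cycloaddition of a nitrile oxide to an alkyne.

Take the left-hand molecule, `CC(=O)[C:6]#[N+:7][O-:3]`. Its carbon C6 bears the acetyl group and is triply bonded to N7. N7 carries the formal positive charge, and O3, singly bonded to N7, carries the formal negative charge. The chain C6, N7, O3 has a carbon at one end and an oxygen at the other, and those two ends are the atoms that take up new partners. The right-hand molecule, `[CH:9]#[C:2]C(C)=O`, brings two reacting atoms, joined by the triple bond C9-C2. C2 bears the second acetyl group, and C9 bears a single hydrogen. The carbon-oxygen double bonds of the two acetyl groups stand next to the reacting carbons, and as drawn they come through the step unchanged.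

Two bonds form. C6-C9 joins the carbon end of the nitrile oxide to the hydrogen-bearing alkyne carbon, and O3-C2 joins its oxygen end to the acetyl-bearing alkyne carbon. N7 and O3 stay joined to each other. At the saddle point the reacting atoms C6, N7, O3, C2 and C9 form a ring of five atoms.

The product is a new five-membered isoxazole ring, closed by C6-C9 and O3-C2, free of formal charges, with the acetyl groups on C6 and C2 and the hydrogen on C9.

Geometries from B3LYP-D3(BJ)/def2-SVP; on them electronic energies in the gas phase, barriers from the separated molecules. +5.4 kcal/mol: by so much this step's barrier moves from B3LYP-D3(BJ)/def2-SVP, 2.7 kcal/mol, to ωB97M-V/def2-TZVP, 8.1 kcal/mol. For that change the class's median is +4.4 kcal/mol over 107 steps computed alike; eight of ten lie between +3.4 kcal/mol and +6.1 kcal/mol; this step lies inside that span. What to allow for on a next step of this class computed alike: 1.7 kcal/mol around the barrier at B3LYP-D3(BJ)/def2-SVP with the class's median added, as in eight of ten or more of these steps. For this step too the sum came within the allowance: 7.1 kcal/mol, 1.0 kcal/mol from its barrier at ωB97M-V/def2-TZVP.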